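Notes to self, structures first. In the ring of `O=c1[cH:6][cH:4][cH:5][cH:9]o1`, C9 carries the ring oxygen and C6 sits next to the carbonyl carbon. In the partner `C/[CH:3]=[CH:1]/C(F)(F)F`, C3 bears the methyl group and C1 bears the trifluoromethyl group. The whole step as drawn: `O=c1o[cH:9][cH:5][cH:4][cH:6]1.C/[CH:3]=[CH:1]/C(F)(F)F>>C[C@H:3]1[C@H:6]2C(=O)O[C@H:9]([CH:5]=[CH:4]2)[C@@H:1]1C(F)(F)F`. As drawn, from left to right, this step is a Diels-Alder reaction of a 2-pyrone with an alkene. C6-C3 forms and C9-C1 forms. C3-C1 drops to a single bond, and C4-C5 rises to a double bond.

The forecaster reasoned that the ring would give up delocalization through the ester oxygen and the carbonyl, and that this would cost energy at the transition state. Neither substituent on the alkene was expected to activate it the way a carbonyl or cyano group would, and both were expected to get in the way of the forming bonds. The forecaster concluded that the barrier would stand above that of a prototypical diene with a bare alkene. Two sigma bonds in place of two pi bonds should pay strongly. The forecaster thought that lost ring stabilization, the tension of the bicyclic lactone and the adjacent methyl and trifluoromethyl groups would trim that gain to a moderately exothermic step.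

Now the height. Energies are given in electronic energy at ωB97M-V/def2-TZVP//B3LYP-D3(BJ)/def2-SVP in the gas phase and a barrier is counted from the separated molecules, unless something else is named. For the climb itself, the calculation gives a barrier of 19.4 kcal/mol at ωB97M-V/def2-TZVP//B3LYP-D3(BJ)/def2-SVP in the gas phase, in electronic energy, above the separated molecules. The blind forecast of 30.0 kcal/mol for the barrier in electronic energy above the separated molecules at ωB97M-V/def2-TZVP//B3LYP-D3(BJ)/def2-SVP in the gas phase was 10.6 kcal/mol too high.

Same saddle point, next kind of energy: here stands a barrier of 20.9 kcal/mol at ωB97M-V/def2-TZVP//B3LYP-D3(BJ)/def2-SVP in the gas phase, in electronic energy with zero-point energy, above the separated molecules. Enthalpy brings a barrier of 20.1 kcal/mol at ωB97M-V/def2-TZVP//B3LYP-D3(BJ)/def2-SVP in the gas phase, in enthalpy, above the separated molecules. Free energy brings a barrier of 35.0 kcal/mol at ωB97M-V/def2-TZVP//B3LYP-D3(BJ)/def2-SVP in the gas phase, in free energy (harmonic, 1 atm), above the separated molecules. The Grimme treatment of the low modes gives a barrier of 35.4 kcal/mol at ωB97M-V/def2-TZVP//B3LYP-D3(BJ)/def2-SVP in the gas phase, in free energy (low modes after Grimme, 1 atm), above the separated molecules. The standard state of a free energy is the reference pressure or concentration at which each species is taken to be present, and for dissolved species that means a fixed concentration. Moving to the molar standard state, the harmonic treatment gives a barrier of 33.1 kcal/mol at ωB97M-V/def2-TZVP//B3LYP-D3(BJ)/def2-SVP in the gas phase, in free energy (harmonic, 1 M), above the separated molecules. The Grimme treatment there gives a barrier of 33.5 kcal/mol at ωB97M-V/def2-TZVP//B3LYP-D3(BJ)/def2-SVP in the gas phase, in free energy (low modes after Grimme, 1 M), above the separated molecules.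

Now the same geometries under other methods. Keeping the structures of the saddle point and of the minima on both sides as B3LYP-D3(BJ)/def2-SVP gave them, the barrier in electronic energy above the separated molecules in the gas phase is 14.5 kcal/mol at B3LYP-D3(BJ)/def2-SVP, 25.8 kcal/mol at B3LYP/6-31G(d), 16.2 kcal/mol at M06-2X/6-311+G(d,p), 11.9 kcal/mol at PBE0-D3(BJ)/def2-SVP and 19.4 kcal/mol at ωB97M-V/def2-TZVP. Set against the geometry's own level, from B3LYP-D3(BJ)/def2-SVP to B3LYP/6-31G(d)//B3LYP-D3(BJ)/def2-SVP the barrier, counted from the separated molecules, rises by 11.3 kcal/mol; both barriers are in electronic energy in the gas phase. Likewise, from B3LYP-D3(BJ)/def2-SVP to M06-2X/6-311+G(d,p)//B3LYP-D3(BJ)/def2-SVP the barrier, counted from the separated molecules, rises by 1.7 kcal/mol; both barriers are in electronic energy in the gas phase. For the third comparison, from B3LYP-D3(BJ)/def2-SVP to PBE0-D3(BJ)/def2-SVP//B3LYP-D3(BJ)/def2-SVP the barrier, counted from the separated molecules, falls by 2.6 kcal/mol; both barriers are in electronic energy in the gas phase.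

Solvent comes last. Going from the gas phase to a conductor-like polarizable continuum model of toluene at B3LYP-D3(BJ)/def2-SVP, in electronic energy, moves the barrier, counted from the separated molecules, by 0.7 kcal/mol: the two values count as about the same. Acetonitrile gets two models. Going from the gas phase to a conductor-like polarizable continuum model of acetonitrile at B3LYP-D3(BJ)/def2-SVP, in electronic energy, raises the barrier, counted from the separated molecules, by 1.3 kcal/mol. Going from the gas phase to the SMD (solvation model based on density) continuum model of acetonitrile at B3LYP-D3(BJ)/def2-SVP, in electronic energy, moves the barrier, counted from the separated molecules, by 1.0 kcal/mol: the two values count as about the same.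

Now where the step leads. The path ends with a reaction energy of -24.7 kcal/mol at ωB97M-V/def2-TZVP//B3LYP-D3(BJ)/def2-SVP in the gas phase, in electronic energy, between the minima at the two ends of the path. The path also shows a reaction energy of -18.4 kcal/mol at B3LYP-D3(BJ)/def2-SVP in the gas phase, in electronic energy, between the minima at the two ends of the path. The separated molecules show a reaction energy of -31.0 kcal/mol at ωB97M-V/def2-TZVP//B3LYP-D3(BJ)/def2-SVP in the gas phase, in electronic energy, between the separate, relaxed molecules of the two sides. The blind forecast of -22.0 kcal/mol for the reaction energy in electronic energy between the separate, relaxed molecules of the two sides at ωB97M-V/def2-TZVP//B3LYP-D3(BJ)/def2-SVP in the gas phase was 9.0 kcal/mol too high.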